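I start from the step as drawn: `C1CC1[N+:5](=[CH2:9])[O-:8].FC(F)[C:1]1=[CH:6]CCC1>>FC(F)[C@:1]12CCC[C@H:6]1[O:8][N:5](C1CC1)[CH2:9]2`. I read the left side group by group. The nitrone `[CH2:9]=[N+:5]([O-:8])C1CC1` has its nitrogen, N5, at the centre. N5 carries a formal plus charge and a cyclopropyl ring. N5 is double-bonded to C9, a methylene end, and single-bonded to O8, which carries a formal minus charge. So C9, N5 and O8 form a chain of three atoms, and its two outer atoms are the ones that react. The alkene `FC(F)[C:1]1=[CH:6]CCC1` is a five-membered ring with one double bond, between C1 and C6. C1 bears the difluoromethyl group. C6 bears one hydrogen. That is the left side done.

As drawn, from left to right, this step is a 1,3-dipolar cycloaddition of a nitrone to an alkene. The group on the reacting carbon of the ring sits under the dipole's middle atom, and the ring that holds the reacting double bond points away from that atom.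

Now the right side: `FC(F)[C@:1]12CCC[C@H:6]1[O:8][N:5](C1CC1)[CH2:9]2`. C9 is joined to C1 and O8 is joined to C6. Two bonds form: C9-C1 and O8-C6. C9-N5 drops to a single bond. C1-C6 drops to a single bond. The cyclopropyl ring stays on N5, and the difluoromethyl group stays on C1. The product has two five-membered rings that share one bond, and it has no formal charges. I now have the bonds to follow, and I commit to those two new ones.

I fix my terms: energies are given in electronic energy at B3LYP-D3(BJ)/def2-SVP in the gas phase and a barrier is counted from the complex of the two partners, unless something else is named. Likewise, the bond orders are of Wiberg's kind, in the IAO basis and the charges are IAO charges.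

I put my eye on C9 and C1, then on O8 and C6. Once 3% of the stretch of the path in which the bonds change lies behind, the electronic energy at B3LYP-D3(BJ)/def2-SVP in the gas phase has come to 5.0 kcal/mol above the complex of the two partners; C9-C1 measures 2.78 Å (bond order 0.05), O8-C6 measures 2.56 Å (0.06).

Where does the transition state lie for C9-C1 and O8-C6? 52% of the stretch of the path in which the bonds change lies before the transition state.

How high is the transition state that joins C9 to C1 and O8 to C6? The calculation gives a barrier of 14.0 kcal/mol above the complex of the two partners, in electronic energy at B3LYP-D3(BJ)/def2-SVP in the gas phase. Beside that stands a barrier of 16.5 kcal/mol above the complex of the two partners, in electronic energy at ωB97M-V/def2-TZVP//B3LYP-D3(BJ)/def2-SVP in the gas phase.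

Is this transition state early or late? Early or late is judged here by the bond orders: on average the two forming bonds have come 39% of their way at the transition state (early under 40%, late over 60%), which makes it early; the place on the way, in per cent of the stretch, is a second measure. The path has a single stage.

I return to C9-C1 and O8-C6 once again. Once 97% of the stretch of the path in which the bonds change lies behind, the electronic energy at B3LYP-D3(BJ)/def2-SVP in the gas phase has come to 13.2 kcal/mol below the complex of the two partners; C9-C1 measures 1.62 Å (bond order 0.91), O8-C6 measures 1.59 Å (0.85). From the point at 97% of that stretch the energy has 9.0 kcal/mol yet to fall to the minimum at the product end of the path. For the step as a whole, the calculation finds a -22.2 kcal/mol reaction energy between the minima at the two ends of the path, in electronic energy at B3LYP-D3(BJ)/def2-SVP in the gas phase.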